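`C/[N+:1]([CH2-:6])=[CH:4]/[C:5](C)=O.C[CH:9]=[CH2:3]>>C[N:1]1[CH2:6][CH2:3][C@@H:9](C)[C@H:4]1[C:5](C)=O`

`C/[N+:1]([CH2-:6])=[CH:4]/[C:5](C)=O.COC(=O)O[CH:9]=[CH2:3]>>COC(=O)O[C@@H:9]1[C@H:4]([C:5](C)=O)[N:1](C)[CH2:6][CH2:3]1`

Taken from left to right as drawn, each of the two reactions is a 1,3-dipolar cycloaddition of an azomethine ylide to an alkene.

The methyl member and the methoxycarbonyloxy member start from the same azomethine ylide: N1 carries a methyl group and the formal plus charge, C6 is a methylene end with the formal minus charge, and C4 bears an acetyl group, attached through C5. Its partner on the left-hand side is an alkene with the double bond C9-C3, where C3 is a bare methylene end. The right-hand side of each reaction is one molecule built on a saturated five-membered nitrogen ring. Its ring atoms, in sequence, are N1, C6, C3, C9 and C4. Two bonds are new on the right: C4-C9 and C6-C3. No bond disappears altogether. The double bond C9-C3 drops to a single bond, the ylide's carbon-nitrogen double bond is drawn single, and the formal charges on N1 and C6 are gone. The one group that is changed sits on C9. In the methyl member it is a methyl group; in the methoxycarbonyloxy member it is a methoxycarbonyloxy group, joined to C9 through an oxygen atom. C9 is itself an atom whose bonds change, so on both sides the group stands directly on such an atom: on the left at one end of the double bond, on the right on the ring carbon bonded to C3 and C4.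

Two reaction energies within 1.0 kcal/mol of each other are too close to call; otherwise the more negative one is named as the lower; both reaction energies are defined alike: the difference between the separate, relaxed molecules of the two sides, with the left-hand side subtracted; what is compared throughout is the electronic reaction energy in the gas phase; at neither level is a structure relaxed again: reactants and products stand as optimised at B3LYP-D3(BJ)/def2-SVP.

At B3LYP-D3(BJ)/def2-SVP the reaction energy of the methyl member is -50.8 kcal/mol and that of the methoxycarbonyloxy member -52.3 kcal/mol; the methoxycarbonyloxy member's reaction energy is the lower of the two, by 1.5 kcal/mol.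

At ωB97M-V/def2-TZVP, -56.1 kcal/mol is computed as the reaction energy of the methyl member, -57.6 kcal/mol as that of the methoxycarbonyloxy member; the difference comes to 1.5 kcal/mol, and the lower value belongs to the methoxycarbonyloxy member.

Subtracting the methyl member's reaction energy from the methoxycarbonyloxy member's gives the energy of a formal exchange: the methoxycarbonyloxy member's reaction forwards, the methyl member's backwards.

As the level changes, the methyl member's reaction energy shifts by -5.3 kcal/mol, the methoxycarbonyloxy member's by -5.3 kcal/mol; the difference is -1.5 kcal/mol both times: unchanged to the tenth.

For this class the count runs over 603 pairs, which draw on 487 reactions: by size, reaction energies shift by 6.5 kcal/mol in the median and differences change by 0.8 kcal/mol; eight in ten differences change by no more than 1.4 kcal/mol; for the 488 pairs that can be ranked at B3LYP-D3(BJ)/def2-SVP, the ranking at ωB97M-V/def2-TZVP is the same in 442, reversed in 2 and too close to call in 44; this pair was itself counted for the class.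

If a pair is a new one of this class, no correction is applied: the difference at B3LYP-D3(BJ)/def2-SVP is taken over at ωB97M-V/def2-TZVP, and eight times out of ten that misses by 1.4 kcal/mol or less; of the 488 ranked pairs the ranking survives in 442; one reaction energy alone shifts by 6.5 kcal/mol in the median, at least double the 0.8 kcal/mol of a difference; the accuracy of either level is not what these counts test.

In this pair the difference is the same to the tenth at both settings, within the rule's 1.4 kcal/mol; and the methoxycarbonyloxy member keeps the lower reaction energy from B3LYP-D3(BJ)/def2-SVP to ωB97M-V/def2-TZVP.

How often such an estimate holds was counted on some computed cases of the class; for further cases it may hold less often.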